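The bonds to be made and broken are named by the atom labels of the reaction as drawn: `C[C:1](=[O:6])[CH:4]=[C:3]=[O:2].COC[C:7]#[CH:10]>>COC[c:7]1[o:6][c:1](C)[cH:4][c:3](=[O:2])[cH:10]1`. The step drawn here, read from left to right, is a [4+2] cycloaddition of an alpha-oxoketene with an alkyne to a 4H-pyran-4-one.

Two bonds have to be made: O6-C7 and C3-C10. No bond between the reacting atoms has to be broken outright, and every other change is a change of order. The alpha-oxoketene offers a chain of four atoms to the alkyne. O6 is doubly bonded to C1, C1 is singly bonded to C4, and C4 is doubly bonded to C3. C3 also carries O2 through a double bond, which gives the cumulated ketene end of the molecule. Beyond these atoms, C1 bears a methyl group, C4 bears one hydrogen, and C3 bears no further substituent.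

The alkyne is a terminal one. C7 and C10 are joined by a triple bond, C10 bears one hydrogen, and C7 bears a methoxymethyl group, whose ether oxygen stands one carbon away from C7. The drawn connection pairs the two ends of the chain with the two alkyne carbons: the oxygen O6 bonds to the substituted carbon C7, and the ketene carbon C3 bonds to the terminal carbon C10.

O6-C1 drops to a single bond. C4-C3 drops to a single bond. C1-C4 rises to a double bond. C7-C10, drawn triple in the alkyne, is drawn double in the product. C3-O2 is drawn as a double bond on both sides of the arrow.

What is new in the product is a six-membered ring of O6 and five carbons, in which O6 bears C1 and C7, and C3 bears C4, C10 and the carbonyl oxygen O2.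

In this class two molecules meet at the saddle point; level, geometries and harmonic frequencies: B3LYP-D3(BJ)/def2-SVP, gas phase; both barriers count from the separated molecules. Zero-point energy is what a molecule's vibrations keep at absolute zero; a barrier takes in its change from starting point to saddle point. In electronic energy 11.8 kcal/mol, with zero-point energy 12.6 kcal/mol: this reaction's correction comes to +0.8 kcal/mol. 239 reactions counted for the class: a median correction of +1.0 kcal/mol, four in five between +0.7 kcal/mol and +1.3 kcal/mol. What to try on a further reaction of the class: add 1.0 kcal/mol, allow a margin of 0.3 kcal/mol; at least four cases in five stayed inside that. Here: 12.8 kcal/mol by the sum, 12.6 kcal/mol by the calculation: 0.2 kcal/mol apart, inside the margin.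

How often such an estimate holds was counted on some computed cases of the class; for further cases it may hold less often.

This step's electronic barrier is better taken from ωB97M-V/def2-TZVP, which on the same geometries gives 20.0 kcal/mol.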